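Start with the bonds to be made and broken, and read them off the reaction as drawn: `C[C:3](C)=[S+:6][O-:4].N#Cc1cccc([C:1]#[CH:8])c1>>C[C:3]1(C)[S:6][O:4][C:1](c2cccc(C#N)c2)=[CH:8]1`. C3-C8 forms and O4-C1 forms: those are the two new bonds. Does anything break outright? No: every pair of atoms bonded on the left stays bonded on the right. What else changes, then? C3-S6 drops to a single bond. C8-C1 drops to a double bond.

Now find these atoms in the two partners. On the sulfur side, C3 carries two methyl groups and a double bond to S6. S6 bears a formal plus charge and is joined to O4, which bears a formal minus charge. On the other side you have an alkyne: C1 and C8 are the two carbons of its triple bond. C8 is the terminal carbon, with one hydrogen, and C1 carries a benzene ring with a cyano group in the meta position.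

Which end meets which? The drawing tells you: C3 joins C8, the carbon with the hydrogen, and O4 joins C1, the carbon with the aryl ring.

What do you get? Walk round the product: C3, S6, O4, C1, C8 and back to C3, a ring of five atoms. C1 and C8 share a double bond inside that ring. C3 now has four single bonds: two to methyl groups, one to S6 and one to C8. S6 and O4 carry no formal charges any more, and the cyano group is untouched.

All of this happens in one step. At its saddle point the reacting atoms form a ring of five atoms. How high is that saddle point?

No structure was relaxed in a solvent: each number there rests on single points at the gas-phase geometries and is set against the gas phase; energies are electronic, at B3LYP-D3(BJ)/def2-SVP, the barrier counted from the complex of the two partners; 0.5 kcal/mol or less counts as about the same. The calculation gives this step a barrier of 21.8 kcal/mol in the gas phase. Acetonitrile leaves the barrier unchanged to the tenth of a kcal/mol in the conductor-like model and lowers it by 0.4 kcal/mol in SMD: both count as about the same as in the gas phase. Toluene leaves the barrier unchanged to the tenth of a kcal/mol in the conductor-like model and lowers it by 0.3 kcal/mol in SMD: both count as about the same as in the gas phase. Acetonitrile and toluene leave the barrier about where the other does, 0.0 kcal/mol apart, both in the conductor-like model. The charges are IAO charges. The labelled atoms are C3, S6 and O4 of the sulfur partner and C1 and C8 of the triple bond, and at them C3-C8 and O4-C1 form, C3-S6 drops to a single bond and C8-C1 drops to a double bond. The labelled atoms bear 0.30 e less charge, whatever its sign, at the transition state than at the reactant end of the path. In every 100 steps computed alike whose labelled atoms bear over 0.10 e less charge, signs aside, at the transition state, acetonitrile in the conductor-like model lowers the barrier in 31, raises it in 33 and leaves it about the same in 36: this step belongs to the 36 with about the same barrier; in SMD acetonitrile leaves this step's barrier about the same. This step's gas-phase barrier is better taken from ωB97M-V/def2-TZVP, which on the same geometries gives 29.0 kcal/mol.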